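`Fc1cc(F)cc([C:7]2=[CH:9][C@@H:6]3O[C@H:5]2[CH:1]=[CH:4]3)c1>>Fc1cc(F)cc([C:7]#[CH:9])c1.o1[cH:6][cH:4][cH:1][cH:5]1`

`CC(=O)N(C)[C:7]1=[CH:9][C@H:6]2O[C@@H:5]1[CH:1]=[CH:4]2>>CC(=O)N(C)[C:7]#[CH:9].o1[cH:6][cH:4][cH:1][cH:5]1`

Each of the two reactions drawn here, read from left to right, is a retro-Diels-Alder loss of an alkyne from a 7-oxanorbornadiene to a furan.

Both reactions start from the same bicyclic skeleton and break it at the same two places. The carbon atoms C5, C7, C9, C6, C4 and C1, in that order, make up a six-membered ring, and an oxygen atom bridges C5 and C6. This ring holds two double bonds, C7-C9 and C4-C1. Two bonds break, C6-C9 and C5-C7, and these are the two links that tie the C7-C9 unit to the rest of the skeleton. C7-C9 rises to a triple bond. C1-C5 and C6-C4 each rise to a double bond, and C4-C1 drops to a single bond. The oxygen atom stays on C5 and C6, and the five-membered ring of oxygen, C5, C1, C4 and C6 leaves as furan, the product common to both reactions. The one group that changes sits on C7, an atom that loses a bond. In the 3,5-difluorophenyl member, C7 carries a benzene ring through one ring carbon, with fluorine atoms at the two meta positions. In the acetyl(methyl)amino member, C7 carries a nitrogen atom that bears a methyl group and an acetyl group. The group stays on C7 throughout, and C9 keeps its hydrogen atom. The second product of each reaction is a terminal alkyne that bears the group of its member.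

The zero of both barriers is the reactant at its lowest located minimum; one set of geometries, from B3LYP-D3(BJ)/def2-SVP, serves both kinds of energy, and the harmonic frequencies come from there too; the barriers are given at B3LYP-D3(BJ)/def2-SVP, in the gas phase, all of them; at 1.0 kcal/mol or less a gap counts as too close to call; the free energies are for 298.15 K, each molecule taken as an ideal gas at 1 atm.

In electronic energy the calculation gives 35.0 kcal/mol for the 3,5-difluorophenyl member and 37.6 kcal/mol for the acetyl(methyl)amino member: the 3,5-difluorophenyl member has the lower barrier, by 2.6 kcal/mol.

The barriers in free energy are 30.9 kcal/mol for the 3,5-difluorophenyl member and 33.6 kcal/mol for the acetyl(methyl)amino member: the 3,5-difluorophenyl member has the lower barrier, by 2.7 kcal/mol.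

The barriers move by -4.1 kcal/mol for the 3,5-difluorophenyl member and by -4.0 kcal/mol for the acetyl(methyl)amino member between electronic energy and free energy; the acetyl(methyl)amino member's barrier less the 3,5-difluorophenyl member's makes a gap of +2.6 kcal/mol before the change and of +2.7 kcal/mol after, a move of 0.1 kcal/mol.

For the 202 pairs counted in this class, which 157 reactions make up, a single barrier moves by a median of 3.7 kcal/mol, the gap of a pair by a median of 0.2 kcal/mol, signs left aside; eight of ten gaps stay within 0.5 kcal/mol; 95 of the pairs have a gap that is called in electronic energy: in free energy the order is kept in 82 of these, turned round in none and too close to call in 13; this pair is among those counted.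

If a further pair of this class is in question, what the gap is in electronic energy serves as the estimate in free energy, and eight of ten stay within 0.5 kcal/mol of that; against a gap's 0.2 kcal/mol, a barrier's own median move is 3.7 kcal/mol: twice as much or more; how true the harmonic treatment is lies outside these numbers.

This pair's own move of the gap, 0.1 kcal/mol, lies within the 0.5 kcal/mol that covers eight cases of ten; the 3,5-difluorophenyl member has the lower barrier in electronic energy and in free energy alike: the order holds.

How often such an estimate holds was counted on some computed cases of the class; for further cases it may hold less often.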